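The forecaster saw the two drawn structures, the list of bonds that change, the method and the medium; it saw no energy, no length and no bond order. The reactant is `C=C(C/C(O)=C\C)C(C)=O`, labelled `C=[C:1](C/[C:3](O)=[CH:8]\C)[C:7](C)=O`, and the product is `C=C1CC1(O)C(C)C(C)=O`, labelled `C=[C:1]1C[C:3]1(O)[CH:8](C)[C:7](C)=O`. In the reactant the acetyl carbon C7 is bonded to C1, an alkene carbon that bears a terminal methylene group. A methylene bridge joins C1 to C3, the carbon that carries the hydroxyl group and is double-bonded to C8. In the product a ring of three carbons contains C1, the bridging methylene carbon and C3, and the acetyl group stands on C8. Reading one drawing against the other, C7-C1 breaks, C7-C8 forms, C3-C1 forms, and C3-C8 drops to a single bond. The reacting atoms C1, C3, C8 and C7 make up a ring of four atoms at the transition state.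

The forecaster reasoned that a carbon group shifting across a double bond through such a ring would be difficult. It reasoned that the migrating acyl carbon would have to bind to two carbons at once with poor overlap. The forecaster judged that the hydroxyl group on C3 and the carbonyl group would give only limited help to the crossing geometry. A demanding barrier was therefore expected. The forecaster thought that the product, a methylenecyclopropane without the conjugation of the enone, should lie above the reactant. The forecaster concluded that the transition state should therefore be late and look like the product. Within that geometry it expected the breaking bond of C7 to be strongly stretched, and it expected the new bond of C7 to be still long.

The geometry of the saddle point comes before any energy. For the breaking bond the optimised structures show C7-C1 measuring 1.51 Å at the reactant end of the path and C7-C1 measuring 1.85 Å at the transition state. On this distance, the forecast of 2.05 Å for C7-C1 is 0.20 Å longer than the calculated value. The bond that receives the acetyl group is the next to ask about, and the calculation has C7-C8 measuring 1.61 Å and C7-C8 measuring 1.53 Å at the product end of the path. The blind forecast of 2.25 Å for C7-C8 at the transition state is 0.64 Å longer than the calculated value. The bond that closes the ring appears as C3-C1 measuring 1.85 Å.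

How far each bond has come is a matter of bond orders, and here the charges are IAO charges and the bond orders are of Wiberg's kind, in the IAO basis, at B3LYP-D3(BJ)/def2-SVP. By that count C7-C8 stands at 86% of its change in bond order at the transition state, while C7-C1 stands at 45% of its change in bond order. For the ring closure, C3-C1 stands at 39% of its change in bond order. Over the whole set, the three forming and breaking bonds have made 57% of their change in bond order on average. As to where the saddle point lies on the path, the blind forecast that the transition state would be late does not hold: this is a central transition state.

The energies remain, and for them barriers are counted from the minimum at the reactant end of the path; unless something else is named they are given in electronic energy, in the gas phase, at ωB97M-V/def2-TZVP//B3LYP-D3(BJ)/def2-SVP. Between the two minima the computed path has a 22.2 kcal/mol reaction energy in electronic energy between the minima at the two ends of the path at ωB97M-V/def2-TZVP//B3LYP-D3(BJ)/def2-SVP in the gas phase. The climb to the saddle point comes out as a barrier of 71.0 kcal/mol in electronic energy above the minimum at the reactant end of the path at ωB97M-V/def2-TZVP//B3LYP-D3(BJ)/def2-SVP in the gas phase. Concerning this height, the blind forecast of 48.0 kcal/mol for the barrier in electronic energy above the minimum at the reactant end of the path at ωB97M-V/def2-TZVP//B3LYP-D3(BJ)/def2-SVP in the gas phase lies 23.0 kcal/mol under the calculated value.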